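Start with what sits around the reacting atoms. In `CC(=O)[N-:4][N+:6](C)=[CH2:9]` the nitrogen N4 carries a formal negative charge and an acetyl group, its neighbour N6 carries a formal positive charge and a methyl group, and N6 is double-bonded to the methylene carbon C9. The other molecule, `O=C[CH:2]=[CH2:8]`, is an alkene with an aldehyde group on C2 and a plain methylene end at C8. The product `CC(=O)[N:4]1[N:6](C)[CH2:9][CH2:8][C@H:2]1C=O` is a five-membered ring made of N4, N6, C9, C8 and C2, with the aldehyde group still on C2, next to the acylated nitrogen.

Reading reactants against product, two new bonds are needed. C9-C8 forms between the two methylene ends, and N4-C2 forms between the charged nitrogen and the carbon that bears the aldehyde group. C9-N6 drops to a single bond, and C8-C2 drops to a single bond as well. The saddle point located for this ring closure has the exo shape, with the alkene partner s-trans.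

How high is the climb to that saddle point, and how does the answer depend on the level named beside it? One convention is needed before any energy: the level is B3LYP-D3(BJ)/def2-SVP in the gas phase and the energies are given in electronic energy, unless something else is named; a barrier is counted from the separated molecules. The saddle point and the minima on both sides were optimised there, and every other level is a single point on those structures.

At the geometry's own level the approach costs a 1.4 kcal/mol barrier in electronic energy above the separated molecules at B3LYP-D3(BJ)/def2-SVP in the gas phase. Going through the other levels by name, the calculation returns a 0.4 kcal/mol barrier in electronic energy above the separated molecules at PBE0-D3(BJ)/def2-SVP//B3LYP-D3(BJ)/def2-SVP in the gas phase. Next in line stands a 4.3 kcal/mol barrier in electronic energy above the separated molecules at PBE0-D3(BJ)/def2-TZVP//B3LYP-D3(BJ)/def2-SVP in the gas phase. The third entry is a 4.7 kcal/mol barrier in electronic energy above the separated molecules at ωB97X-D/def2-SVP//B3LYP-D3(BJ)/def2-SVP in the gas phase. After it comes a 7.5 kcal/mol barrier in electronic energy above the separated molecules at ωB97X-D/6-311+G(d,p)//B3LYP-D3(BJ)/def2-SVP in the gas phase. The list of barriers closes with an 8.9 kcal/mol barrier in electronic energy above the separated molecules at ωB97M-V/def2-TZVP//B3LYP-D3(BJ)/def2-SVP in the gas phase.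

What does the ring closure pay back once both bonds are made? For the geometry's own level the computed answer is a reaction energy of -46.9 kcal/mol in electronic energy between the separate, relaxed molecules of the two sides at B3LYP-D3(BJ)/def2-SVP in the gas phase. In the same order of levels, the product side comes out with a reaction energy of -56.3 kcal/mol in electronic energy between the separate, relaxed molecules of the two sides at PBE0-D3(BJ)/def2-SVP//B3LYP-D3(BJ)/def2-SVP in the gas phase. Then there is a reaction energy of -48.9 kcal/mol in electronic energy between the separate, relaxed molecules of the two sides at PBE0-D3(BJ)/def2-TZVP//B3LYP-D3(BJ)/def2-SVP in the gas phase. The following single point yields a reaction energy of -55.9 kcal/mol in electronic energy between the separate, relaxed molecules of the two sides at ωB97X-D/def2-SVP//B3LYP-D3(BJ)/def2-SVP in the gas phase. Beside it stands a reaction energy of -49.3 kcal/mol in electronic energy between the separate, relaxed molecules of the two sides at ωB97X-D/6-311+G(d,p)//B3LYP-D3(BJ)/def2-SVP in the gas phase. The remaining entry is a reaction energy of -48.7 kcal/mol in electronic energy between the separate, relaxed molecules of the two sides at ωB97M-V/def2-TZVP//B3LYP-D3(BJ)/def2-SVP in the gas phase.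

Now the barriers again, each held against the starting value. Set against B3LYP-D3(BJ)/def2-SVP, PBE0-D3(BJ)/def2-SVP//B3LYP-D3(BJ)/def2-SVP moves the barrier, counted from the separated molecules, by 1.0 kcal/mol, which counts as about the same, both in electronic energy in the gas phase. Set against B3LYP-D3(BJ)/def2-SVP, PBE0-D3(BJ)/def2-TZVP//B3LYP-D3(BJ)/def2-SVP raises the barrier, counted from the separated molecules, by 2.9 kcal/mol, both in electronic energy in the gas phase. Set against B3LYP-D3(BJ)/def2-SVP, ωB97X-D/def2-SVP//B3LYP-D3(BJ)/def2-SVP raises the barrier, counted from the separated molecules, by 3.4 kcal/mol, both in electronic energy in the gas phase. Set against B3LYP-D3(BJ)/def2-SVP, ωB97X-D/6-311+G(d,p)//B3LYP-D3(BJ)/def2-SVP raises the barrier, counted from the separated molecules, by 6.2 kcal/mol, both in electronic energy in the gas phase. Set against B3LYP-D3(BJ)/def2-SVP, ωB97M-V/def2-TZVP//B3LYP-D3(BJ)/def2-SVP raises the barrier, counted from the separated molecules, by 7.5 kcal/mol, both in electronic energy in the gas phase.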